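Read from the drawn structures, the dipole `C=C/[CH:1]=[N+:3](/C)[O-:4]` carries a vinyl group on C1, a methyl group on N3 and a formal negative charge on O4, with the positive charge on N3. Its partner `N#CC[CH:8]=[CH2:9]` is a terminal alkene whose inner carbon C8 bears a cyanomethyl group, while C9 is an unsubstituted methylene end. In the product `C=C[C@H:1]1[N:3](C)[O:4][CH2:9][C@@H:8]1CC#N` the C1-C8 bond forms and the O4-C9 bond forms, so a five-membered ring of carbon, nitrogen and oxygen closes. The C1-N3 bond drops to a single bond, and C8-C9 drops to a single bond. The reacting atoms form a ring of five atoms at the transition state, in the endo arrangement.

The forecaster reasoned that the vinyl group extends the conjugation of the dipole and should make it somewhat more reactive. It reasoned that the cyano group is insulated by a methylene, so the alkene should behave as a simple terminal olefin. From this the forecaster expected a barrier of middling height. For the energy of reaction the forecaster argued that two pi bonds are exchanged for two sigma bonds, so energy should be released. It thought that the conjugation given up at C1 would temper that release.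

A convention is needed before any value is quoted: barriers are counted from the separated molecules; unless something else is named they are given in electronic energy, in the gas phase, at ωB97M-V/def2-TZVP//B3LYP-D3(BJ)/def2-SVP. On that footing the calculation finds a barrier of 14.9 kcal/mol in electronic energy above the separated molecules at ωB97M-V/def2-TZVP//B3LYP-D3(BJ)/def2-SVP in the gas phase. The blind forecast of 16.5 kcal/mol for the barrier in electronic energy above the separated molecules at ωB97M-V/def2-TZVP//B3LYP-D3(BJ)/def2-SVP in the gas phase came out 1.6 kcal/mol too high, which counts as a hit. For the balance between the two sides of the equation, the blind forecast of -24.0 kcal/mol for the reaction energy in electronic energy between the separate, relaxed molecules of the two sides at ωB97M-V/def2-TZVP//B3LYP-D3(BJ)/def2-SVP in the gas phase came out 6.9 kcal/mol too high.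

The same saddle point can be quoted in other kinds of energy. With vibrations included at their lowest level, the optimised structures yield a barrier of 16.4 kcal/mol in electronic energy with zero-point energy above the separated molecules at ωB97M-V/def2-TZVP//B3LYP-D3(BJ)/def2-SVP in the gas phase. The thermal step comes next: going from electronic energy to enthalpy at B3LYP-D3(BJ)/def2-SVP in the gas phase moves the barrier, counted from the separated molecules, by 0.7 kcal/mol, which counts as about the same. The free energy of activation is the difference in free energy between the transition state and the chosen starting point, the quantity that enters a rate expression. In its plain harmonic form the result is a barrier of 29.3 kcal/mol in free energy (harmonic, 1 atm) above the separated molecules at ωB97M-V/def2-TZVP//B3LYP-D3(BJ)/def2-SVP in the gas phase. Treating the low modes differently leads to a barrier of 30.0 kcal/mol in free energy (low modes after Grimme, 1 atm) above the separated molecules at ωB97M-V/def2-TZVP//B3LYP-D3(BJ)/def2-SVP in the gas phase. Changing the standard state as well leaves a barrier of 28.1 kcal/mol in free energy (low modes after Grimme, 1 M) above the separated molecules at ωB97M-V/def2-TZVP//B3LYP-D3(BJ)/def2-SVP in the gas phase.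

The remaining choice is the starting point of the count. The two molecules form a complex ahead of the saddle point, and from there the climb is a barrier of 21.6 kcal/mol in electronic energy above the complex of the two partners at ωB97M-V/def2-TZVP//B3LYP-D3(BJ)/def2-SVP in the gas phase. For the same complex the computed thermal quantities lead to a barrier of 23.9 kcal/mol in free energy (low modes after Grimme, 1 atm) above the complex of the two partners at ωB97M-V/def2-TZVP//B3LYP-D3(BJ)/def2-SVP in the gas phase. At the level of the geometries, counted from the complex of the two partners the barrier in electronic energy at B3LYP-D3(BJ)/def2-SVP in the gas phase is 8.6 kcal/mol higher than counted from the separated molecules. The depth of the complex is no sharp number here: in a double-zeta basis close partners borrow each other's basis functions, and that lowers both the complex and the transition state by a few kcal/mol against the separated molecules.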